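A: Start with the ring as drawn, `C[N:5]1[C:2](=[O:9])[C:1](=O)[C:3](Cl)=[C:7]1c1cccc(C#N)c1`. It has five atoms: N5 with its methyl group, the two carbonyl carbons C2 and C1, C3 with the chlorine, and C7 with the aryl group, here 3-cyanophenyl.

B: And what leaves the ring?

A: C2 leaves with its oxygen O9, as carbon monoxide: `C[N:5]1[C:2](=[O:9])[C:1](=O)[C:3](Cl)=[C:7]1c1cccc(C#N)c1>>C/[N:5]=[C:7](\c1cccc(C#N)c1)[C:3](Cl)=[C:1]=O.[C-:2]#[O+:9]`. N5-C2 breaks. C2-C1 breaks. The ring opens to a chain.

B: Where does the one change sit?

A: The other member, `C[N:5]1[C:2](=[O:9])[C:1](=O)[C:3](Cl)=[C:7]1c1c(F)c(F)c(F)c(F)c1F`, carries pentafluorophenyl on C7. The rest of the molecule is identical. Neither breaking bond touches C7, but C7 is bonded to N5, one end of a breaking bond.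

B: What would one have looked for from the structures alone?

A: The forecaster reasoned that the aryl group would act only from a distance. It expected the two ortho fluorines to twist the pentafluorophenyl ring out of plane in the reactant. It expected ring opening to give that group room. The forecaster thought that a flat 3-cyanophenyl group would lose some conjugation on the way to the transition state. It reasoned that the pull of pentafluorophenyl on C7 should help the transition state, since cleavage of N5-C2 would leave electron density on nitrogen. The forecaster concluded that both effects would point the same way and that the pentafluorophenyl member would have the slightly lower barrier. Unless something else is named, an energy here is an electronic energy at ωB97M-V/def2-TZVP on geometries from B3LYP-D3(BJ)/def2-SVP in the gas phase, and a barrier is counted from the reactant at its lowest located minimum. On the ranking of the two members, the blind forecast that the pentafluorophenyl member would have the lower barrier holds: the barrier in electronic energy above the reactant at its lowest located minimum at ωB97M-V/def2-TZVP//B3LYP-D3(BJ)/def2-SVP in the gas phase for the 3-cyanophenyl member, 46.8 kcal/mol, is higher than that for the pentafluorophenyl member, 45.6 kcal/mol. The blind forecast of 1.5 kcal/mol for the gap by which the pentafluorophenyl member would lie below the other, both barriers taken in electronic energy above the reactant at its lowest located minimum at ωB97M-V/def2-TZVP//B3LYP-D3(BJ)/def2-SVP in the gas phase, came out 0.3 kcal/mol too large, which counts as a hit.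

B: Put as one difference between the members?

A: The barrier in electronic energy above the reactant at its lowest located minimum at ωB97M-V/def2-TZVP//B3LYP-D3(BJ)/def2-SVP in the gas phase of the 3-cyanophenyl member lies 1.2 kcal/mol above that of the pentafluorophenyl member.

B: Now the transition states. Begin with N5-C2, the breaking bond next to the changed group, then take C2-C1 and the atoms these bonds join. What do the two members show?

A: Bond orders are Wiberg bond orders in the IAO basis and charges are IAO charges, at B3LYP-D3(BJ)/def2-SVP. The two members are about the same in the N5-C2 distance, the C2-C1 distance, the charge on N5, the charge on C2 and the charge on C1, all at the transition state.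

B: Where on the path does the saddle point stand?

A: The transition state is late in both members.

B: And where does the step end, once carbon monoxide has gone?

A: For the end point of the step, the reaction energy in electronic energy between the separate, relaxed molecules of the two sides at ωB97M-V/def2-TZVP//B3LYP-D3(BJ)/def2-SVP in the gas phase for the pentafluorophenyl member, 33.5 kcal/mol, is lower than that for the 3-cyanophenyl member, 35.3 kcal/mol.

B: And the same two barriers at the level of the geometries?

A: The barrier in electronic energy above the reactant at its lowest located minimum at B3LYP-D3(BJ)/def2-SVP in the gas phase for the 3-cyanophenyl member, 49.8 kcal/mol, is higher than that for the pentafluorophenyl member, 48.2 kcal/mol.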